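A: Let us take stock of what the forecaster could see. It had the two drawn structures, `CC(C)=[C:6]1[N:2]=[CH:7][CH:4]1N` and `CC(C)=C=N/C=C\N`, the list of bonds that change, the method and the medium. It saw no number of the calculation.

B: Then what do the drawings themselves say?

A: The reactant holds a ring of four atoms: C6, N2, C7 and C4. C4 carries the amino group, and C6 carries the exocyclic double bond to the carbon with the two methyl groups. In the product the ring is gone. C4-C6 breaks. C7-C4 rises to a double bond, C7-N2 drops to a single bond, and N2-C6 rises to a double bond. The product is one open-chain molecule.

B: And how did the forecaster argue from there toward a barrier?

A: The forecaster pictured a thermal four-electron ring opening in which the ends would twist in a conrotatory sense. It reasoned that opening a small ring to a conjugated chain should release energy. It thought the amino group on C4 would stabilise a developing positive character at that carbon and so would bring the barrier down. It reasoned that C6, being trigonal from the beginning, should be prepared for cumulation, which it thought would reduce the cost further. Against that the forecaster weighed the intrinsic cost of such an opening, and it expected a moderate barrier.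

B: What about the look of the transition state?

A: The forecaster thought a stabilised product would argue for a saddle point reached before C4-C6 is greatly stretched. It reasoned that the twisting would demand much motion, so it guessed a central transition state. The length it guessed for the breaking bond should go with that placement.

B: Now the geometry. How long is the breaking bond at the saddle point?

A: The calculation gives a C4-C6 distance of 2.13 Å at the transition state.

B: Before you quote bond orders, say what kind they are.

A: Gladly: the charges are IAO charges and the bond orders are of Wiberg's kind, in the IAO basis, at B3LYP-D3(BJ)/def2-SVP on the data set's geometries. With that, the calculation gives a bond order of 0.48 for C4-C6 at the transition state, and C4-C6 stands at 53% of its change in bond order.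

B: And the three other bonds of the ring?

A: The calculation gives a bond order of 1.29 for C7-C4, a bond order of 1.49 for C7-N2 and a bond order of 1.44 for N2-C6.

B: The forecaster spoke of charge at C4. What stands on the two carbons that part?

A: The calculation gives a charge of -0.09 e on C4 and a charge of 0.10 e on C6. By these charges, the forecaster's guess of positive character at C4 does not hold.

B: Then the energies. State the convention.

A: The convention is this: unless something else is named, an energy here is an electronic energy at B3LYP-D3/TZVP in the gas phase, and a barrier is counted from the reactant as the data set optimised it on its own. Bond orders and charges are ours, at B3LYP-D3(BJ)/def2-SVP on the geometries of the RGD1 data set; the energies are that set's own, at B3LYP-D3/TZVP; the set assigned the saddle point to this reaction with a trained classifier, and it reports no path followed from it at a DFT level. The data set lists this step in the opposite direction: the side told here as the reactant is the one that it lists as the product, and the barrier told here is counted from the data set's own energies of the saddle point and of that side.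

B: How high is the saddle point?

A: The calculation gives a barrier in electronic energy at B3LYP-D3/TZVP in the gas phase (above the reactant as the data set optimised it on its own) that comes to 43.5 kcal/mol.

B: And the balance between the two sides?

A: For that the calculation gives a reaction energy in electronic energy at B3LYP-D3/TZVP in the gas phase (between the molecules of the two sides, each as the data set optimised it on its own) that comes to -11.6 kcal/mol. For the way back it gives a reverse barrier in electronic energy at B3LYP-D3/TZVP in the gas phase (above the product as the data set optimised it on its own) that comes to 55.0 kcal/mol.

B: Take the verdicts item by item. The breaking bond?

A: On its length: the blind forecast of 2.12 Å for C4-C6 at the transition state was 0.01 Å too short, which counts as a hit.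

B: The position of the transition state?

A: On that: the blind forecast that the transition state would be central holds: this is a central transition state.

B: And the barrier?

A: On the barrier: the blind forecast of 23.0 kcal/mol for the barrier in electronic energy at B3LYP-D3/TZVP in the gas phase (above the reactant as the data set optimised it on its own) was 20.5 kcal/mol too low.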